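`O=[C:7]=[CH:4]Br.CN(C)c1ccc([CH:8]=[O:1])cc1>>CN(C)c1ccc([C@@H:8]2[C@H:4](Br)[C:7](=O)[O:1]2)cc1`

`O=[C:7]=[CH:4]Br.Fc1ccc([CH:8]=[O:1])cc1>>O=[C:7]1[C@@H:4](Br)[C@@H:8](c2ccc(F)cc2)[O:1]1`

The two reactions drawn here belong to one class: read from left to right, each is a [2+2] cycloaddition of a ketene with a carbonyl compound to a beta-lactone.

What stays the same in both reactions is the ketene and the part of the aldehyde that reacts. Bromoketene, `O=[C:7]=[CH:4]Br`, is one partner each time: C7 carries the ketene oxygen and is double-bonded to C4, and C4 carries one hydrogen and the bromine. The other partner is an aromatic aldehyde, with C8 as the aldehyde carbon and O1 as its oxygen. In the 4-(dimethylamino)phenyl member that aldehyde is `CN(C)c1ccc(C=O)cc1`, and in the 4-fluorophenyl member it is `O=Cc1ccc(F)cc1`.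

In both members two bonds form: C4-C8 joins the bromine-bearing ketene carbon to the aldehyde carbon, and C7-O1 joins the central ketene carbon to the aldehyde oxygen. C4-C7 drops to a single bond, and C8-O1 drops to a single bond.

The one change is the group on C8, a 4-(dimethylamino)phenyl ring in one member and a 4-fluorophenyl ring in the other. This ring sits directly on C8, an atom that takes on a new bond. The dimethylamino group or the fluorine stands on the ring position opposite the carbon attached to C8, away from the reacting atoms.

Each product is a beta-lactone with a four-membered ring. Read round, that ring runs C4, C7, O1, C8, with the carbonyl oxygen on C7, the bromine on C4 and the substituted phenyl ring on C8.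

The kind of energy and the medium stay the same throughout: electronic energy, in the gas phase; at 1.0 kcal/mol or less a gap counts as too close to call; the energies at both levels rest on the geometries optimised at B3LYP-D3(BJ)/def2-SVP; for either member a barrier is the height above the separated molecules.

The 4-(dimethylamino)phenyl member's barrier stands at 11.2 kcal/mol and the 4-fluorophenyl member's at 13.9 kcal/mol at B3LYP-D3(BJ)/def2-SVP: the 4-(dimethylamino)phenyl member has the lower barrier, by 2.7 kcal/mol.

At B3LYP-D3(BJ)/def2-TZVP the barrier is 14.2 kcal/mol for the 4-(dimethylamino)phenyl member and 16.7 kcal/mol for the 4-fluorophenyl member: the two lie 2.5 kcal/mol apart, and the 4-(dimethylamino)phenyl member has the lower barrier.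

The change from B3LYP-D3(BJ)/def2-SVP to B3LYP-D3(BJ)/def2-TZVP moves the 4-(dimethylamino)phenyl member's barrier by +3.0 kcal/mol and the 4-fluorophenyl member's by +2.8 kcal/mol; the 4-fluorophenyl member's barrier less the 4-(dimethylamino)phenyl member's makes a gap of +2.7 kcal/mol before the change and of +2.5 kcal/mol after, a move of 0.2 kcal/mol.

Among 461 counted pairs that 357 reactions of the class form, the same change of level moves a barrier by 2.8 kcal/mol in the median and a pair's gap by 0.4 kcal/mol, sizes without sign; eight of ten gaps move by 0.8 kcal/mol or less; among the 338 pairs with a called gap at B3LYP-D3(BJ)/def2-SVP the order is the same at B3LYP-D3(BJ)/def2-TZVP for 323, the other way round for none and too close to call for 15; this pair is one of those counted.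

Turning to a further pair of the class, the gap at B3LYP-D3(BJ)/def2-TZVP is usually found within 0.8 kcal/mol of the gap at B3LYP-D3(BJ)/def2-SVP; against a gap's 0.4 kcal/mol, a barrier's own median move is 2.8 kcal/mol: twice as much or more; none of these numbers says how accurate either level is.

With 0.2 kcal/mol, the move of this pair's gap lies within the allowance of 0.8 kcal/mol; the pair's order holds: the 4-(dimethylamino)phenyl member has the lower barrier at B3LYP-D3(BJ)/def2-SVP and at B3LYP-D3(BJ)/def2-TZVP.

How often such an estimate holds was counted on some computed cases of the class; for further cases it may hold less often.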